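Every atom keeps its bonds on both sides of this step, and the start and the end share a single drawing. Here it is: `[O:1](C(C)(C)C)[C:4]([N:7]([CH2:8][CH2:6][CH2:2]CNC(OC(C)(C)C)=O)[CH2:3]CCN)=[O:5]`. What happens here is a rotation about the carbon-nitrogen bond of a carbamate. I read the labels before anything else. Energies and geometries were computed with the neural network potential OrbMol v2. C4 carries the carbonyl oxygen O5, the singly bonded oxygen O1 and the nitrogen N7. O1 bears a tert-butyl group. N7 has no hydrogen; it holds C4, C8 and C3. From C8 a chain of methylene groups runs through C6 and C2 to a nitrogen capped by another tert-butyl carbamate. From C3 a chain of methylene groups runs to a free amino group. I keep my eye on C4-N7 and on the chains beside it. The drawing leaves me with questions. Which chain faces O5 at each end? What happens to C4-N7 at the top? Does N7 keep its shape along the way? Does the chain behind C8 stay still? What does the step cost? I answer them in order. At the outset C8 stands on the side of O5, and at the finish C3 does. The torsion O5-C4-N7-C8 is about -10° at the outset, 67° at the top and about 175° at the finish. The torsion angle O5-C4-N7-C3 runs from about -175° at the outset to -66° at the top and to about -5° at the finish. At the top C8 and C3 straddle the carbonyl plane and lean toward O5. C4-N7 stands at 1.42 Å at the top, against 1.37 Å at the outset and 1.36 Å at the finish. At the top C4-O1 stands at 1.33 Å; it is 1.34 Å at the outset and 1.35 Å at the finish. The sum of the three bond angles at N7 moves from 359° through about 340° at the top to 360°. The group joined through C6-C8 turns as well. The torsion angle C2-C6-C8-N7 goes from about -50° at the outset to -84° at the top and to about -160° at the finish. That completes the geometry. OrbMol v2 was built to copy ωB97M-V with def2-TZVPD. Now I turn to the cost. Counting starts at the starting form, with gas-phase electronic energy, save where noted. I get a saddle point 15.8 kcal/mol above the start in electronic energy and a barrier of 15.4 kcal/mol in free energy (298 K, one atmosphere, Grimme's treatment of low modes). One initial conformer lies behind the barrier. The end lies at 0.9 kcal/mol in electronic energy against the start, which counts as level. The free energy of the step at 298 K comes to -0.3 kcal/mol. I end with the scope of the search. Only one of the two ways over the top was followed.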